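`CC(C)C/[C:6](=[CH:8]/[O:9][C:4](C)=O)[C:2](C)=[O:1]>>CC(C)C/[C:6]([CH:8]=[O:9])=[C:2](\C)[O:1][C:4](C)=O`

`C[Si](C)(C)/[C:6](=[CH:8]/[O:9][C:4](C)=O)[C:2](C)=[O:1]>>C[Si](C)(C)/[C:6]([CH:8]=[O:9])=[C:2](\C)[O:1][C:4](C)=O`

The two reactions drawn here belong to one class: read from left to right, each is a 1,5-shift of an acyl group between the two oxygens of an enol ester of a 1,3-dicarbonyl compound.

The reacting frame stays the same in the isobutyl member and the trimethylsilyl member. C6 carries two arms. One is the ketone carbon C2, which bears a methyl group and the carbonyl oxygen O1. The other is the alkene carbon C8, which bears one hydrogen and the enol oxygen O9, and O9 holds the acetyl group through its carbonyl carbon C4. Each reactant is an enol acetate with a methyl ketone on the same alkene. In both reactions O1-C4 forms and O9-C4 breaks in the same step, and the acetyl group passes from O9 to O1. C2-C6 rises to a double bond, C8-O9 rises to a double bond, O1-C2 drops to a single bond and C6-C8 drops to a single bond. The one group that differs is the substituent on C6: an isobutyl group, joined through its methylene carbon, in the isobutyl member, and a trimethylsilyl group, joined through silicon, in the trimethylsilyl member. C6 is bonded directly to C2 and C8, so the group sits on an atom whose two carbon-carbon bonds change order, and two bonds from each of O1 and O9. Each product is again an enol acetate, now on C2, with an aldehyde at C8 and the group on C6 still in place.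

A barrier means, for both members, the height above the reactant at its lowest located minimum; no structure is optimised anew in the solvent model: the geometries are the gas-phase ones; no lower barrier is named where the two lie within 1.0 kcal/mol; the barriers are given in electronic energy, all of them at B3LYP-D3(BJ)/def2-SVP.

In the gas phase the calculation gives 16.6 kcal/mol for the isobutyl member and 18.7 kcal/mol for the trimethylsilyl member; the isobutyl member's is the lower by 2.1 kcal/mol.

The barriers in a conductor-like polarizable continuum model of acetonitrile are 17.1 kcal/mol for the isobutyl member and 18.7 kcal/mol for the trimethylsilyl member, a gap of 1.6 kcal/mol with the isobutyl member as the lower.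

The barriers move by +0.5 kcal/mol for the isobutyl member and by 0.0 kcal/mol for the trimethylsilyl member between the gas phase and the conductor-like model of acetonitrile: the gap (the trimethylsilyl member's barrier less the isobutyl member's) goes from +2.1 kcal/mol to +1.6 kcal/mol and so moves by 0.5 kcal/mol.

With 311 pairs of 235 reactions of this class counted, a gap moves by 0.3 kcal/mol in the median where a barrier moves by 0.5 kcal/mol (sizes alone), and by 0.8 kcal/mol or less in eight pairs of ten; counted over the 175 pairs whose gap is called in the gas phase: the same order in the conductor-like model of acetonitrile in 149, the other order in none, too close to call in 26; this pair is one of those counted.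

As for a further pair of this class, carry the gap over from the gas phase to the conductor-like model of acetonitrile unchanged and allow 0.8 kcal/mol, which covers eight cases of ten; a barrier by itself moves by 0.5 kcal/mol in the median, more than a gap (0.3 kcal/mol) but less than twice as far; none of these numbers says how accurate the continuum model is.

The gap of this pair moves by 0.5 kcal/mol, which lies within the 0.8 kcal/mol that covers eight cases of ten; and the order stands: the lower barrier is the isobutyl member's in the gas phase and in the conductor-like model of acetonitrile.

How often such an estimate holds was counted on some computed cases of the class; for further cases it may hold less often.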